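The bonds to ask about in `C[C:6]1=[CH:10][CH:9]=[C:3](c2ccccc2)[CH2:5][S:7](=O)(=O)[CH2:4]1>>C[C:6](/[CH:10]=[CH:9]\[C:3](c1ccccc1)=[CH2:5])=[CH2:4].O=[S:7]=O` are C5-S7 and C4-S7: both break, and none forms. As drawn, from left to right, this step is a cheletropic loss of sulfur dioxide from a 2,7-dihydrothiepine 1,1-dioxide to a hexa-1,3,5-triene whose middle double bond is cis along the chain.

What can be read from the drawing alone? The ring has seven members: S7, C4, C6, C10, C9, C3 and C5. S7 carries two oxygen atoms, C6 a methyl group and C3 a phenyl group. The carbon skeleton has to change as well. C3-C9 drops to a single bond, and so does C10-C6, while C5-C3, C9-C10 and C6-C4 each rise to a double bond. The open chain runs through C5, C3, C9, C10, C6 and C4, and S7 departs with its two oxygen atoms as sulfur dioxide.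

That much the drawing settles, and it leaves the energies open. How high is the saddle point between ring and chain? And how far does that height differ from one level to another?

A sceptic wants to know where the structures came from. The saddle point and the minima on both sides were optimised at B3LYP-D3(BJ)/def2-SVP, and each other level named below is a single point on those geometries. The level is B3LYP-D3(BJ)/def2-SVP in the gas phase and the energies are given in electronic energy, unless something else is named; a barrier is counted from the reactant at its lowest located minimum.

Before any barrier, the shifts: which way does each one go, and by how much? Start with the level that keeps the basis set of the geometry's own level. Going from B3LYP-D3(BJ)/def2-SVP to PBE0-D3(BJ)/def2-SVP//B3LYP-D3(BJ)/def2-SVP, in electronic energy in the gas phase, raises the barrier, counted from the reactant at its lowest located minimum, by 8.6 kcal/mol. What of the two levels with other basis sets? With the first of them, going from B3LYP-D3(BJ)/def2-SVP to M06-2X/6-311+G(d,p)//B3LYP-D3(BJ)/def2-SVP, in electronic energy in the gas phase, raises the barrier, counted from the reactant at its lowest located minimum, by 10.1 kcal/mol. The remaining level is the next to check: going from B3LYP-D3(BJ)/def2-SVP to ωB97M-V/def2-TZVP//B3LYP-D3(BJ)/def2-SVP, in electronic energy in the gas phase, raises the barrier, counted from the reactant at its lowest located minimum, by 16.4 kcal/mol.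

A shift is only a difference, and the next question is where each barrier stands. The loss of sulfur dioxide starts from a barrier of 23.2 kcal/mol in electronic energy above the reactant at its lowest located minimum at B3LYP-D3(BJ)/def2-SVP in the gas phase. Next in the same order comes a barrier of 31.8 kcal/mol in electronic energy above the reactant at its lowest located minimum at PBE0-D3(BJ)/def2-SVP//B3LYP-D3(BJ)/def2-SVP in the gas phase. The third entry is a barrier of 33.3 kcal/mol in electronic energy above the reactant at its lowest located minimum at M06-2X/6-311+G(d,p)//B3LYP-D3(BJ)/def2-SVP in the gas phase. The fourth is a barrier of 39.6 kcal/mol in electronic energy above the reactant at its lowest located minimum at ωB97M-V/def2-TZVP//B3LYP-D3(BJ)/def2-SVP in the gas phase.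

Now the far end of the path. How do the separated triene and sulfur dioxide lie against the ring, level by level, in that same order? The step has a reaction energy in electronic energy between the separate, relaxed molecules of the two sides at B3LYP-D3(BJ)/def2-SVP in the gas phase that comes to 22.9 kcal/mol. Next stands a reaction energy in electronic energy between the separate, relaxed molecules of the two sides at PBE0-D3(BJ)/def2-SVP//B3LYP-D3(BJ)/def2-SVP in the gas phase that comes to 34.0 kcal/mol. Then comes a reaction energy in electronic energy between the separate, relaxed molecules of the two sides at M06-2X/6-311+G(d,p)//B3LYP-D3(BJ)/def2-SVP in the gas phase that comes to 25.9 kcal/mol. The final entry is a reaction energy in electronic energy between the separate, relaxed molecules of the two sides at ωB97M-V/def2-TZVP//B3LYP-D3(BJ)/def2-SVP in the gas phase that comes to 28.3 kcal/mol.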